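How much does the barrier of this step depend on the level of theory?

Start with the bonds, because every level describes the same change. In `N#Cc1cccc([N:6]=[N+:2]=[N-:8])c1.CO[C:3](C)=[CH2:1]>>CO[C@@:3]1(C)[N:8]=[N:2][N:6](c2cccc(C#N)c2)[CH2:1]1`, two new bonds have to be made: N6-C1 and N8-C3. C1-C3 drops to a single bond, and N6-N2 drops to a single bond as well. Now read the partners. C1 is the methylene end of the alkene, and C3 carries a methoxy group and a methyl group. N6 is the azide nitrogen bonded to the ring with the cyano group, N8 is the terminal nitrogen, and N2 stands between them. The drawn product holds a ring of five atoms: C3, N8, N2, N6 and C1.

As drawn, from left to right, this step is a 1,3-dipolar cycloaddition of an azide to an alkene.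

At the saddle point, the reacting atoms form a ring of five atoms. That saddle point and the minima on both sides were optimised at B3LYP-D3(BJ)/def2-SVP, and each other level here is a single point on those geometries. So the questions are these: how high is the barrier at the geometry's own level, and what does each other level give on the same structures?

One convention comes ahead of any energy: what follows is electronic energy at B3LYP-D3(BJ)/def2-SVP in the gas phase, with each barrier counted from the separated molecules, wherever nothing else is named. For the saddle point, the calculation gives a barrier of 19.3 kcal/mol above the separated molecules, in electronic energy at B3LYP-D3(BJ)/def2-SVP in the gas phase. The step as a whole comes with a reaction energy that comes to -26.0 kcal/mol between the separate, relaxed molecules of the two sides, in electronic energy at B3LYP-D3(BJ)/def2-SVP in the gas phase.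

What happens when only the basis set changes? The same structures now give a barrier of 17.5 kcal/mol above the separated molecules, in electronic energy at B3LYP-D3(BJ)/6-31G(d)//B3LYP-D3(BJ)/def2-SVP in the gas phase. For the step as a whole, this level yields a reaction energy that comes to -27.7 kcal/mol between the separate, relaxed molecules of the two sides, in electronic energy at B3LYP-D3(BJ)/6-31G(d)//B3LYP-D3(BJ)/def2-SVP in the gas phase. From B3LYP-D3(BJ)/def2-SVP to B3LYP-D3(BJ)/6-31G(d)//B3LYP-D3(BJ)/def2-SVP the barrier, counted from the separated molecules, falls by 1.8 kcal/mol; both barriers are in electronic energy in the gas phase.

What about that basis set with the dispersion term left off? Here the saddle point stands at a barrier of 24.3 kcal/mol above the separated molecules, in electronic energy at B3LYP/6-31G(d)//B3LYP-D3(BJ)/def2-SVP in the gas phase. The two sides of the step are separated by a reaction energy that comes to -21.0 kcal/mol between the separate, relaxed molecules of the two sides, in electronic energy at B3LYP/6-31G(d)//B3LYP-D3(BJ)/def2-SVP in the gas phase. From B3LYP-D3(BJ)/def2-SVP to B3LYP/6-31G(d)//B3LYP-D3(BJ)/def2-SVP the barrier, counted from the separated molecules, rises by 5.0 kcal/mol; both barriers are in electronic energy in the gas phase.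

And a different functional with a different basis set? The calculation arrives at a barrier of 26.5 kcal/mol above the separated molecules, in electronic energy at ωB97M-V/def2-TZVP//B3LYP-D3(BJ)/def2-SVP in the gas phase. The step as a whole has a reaction energy that comes to -28.9 kcal/mol between the separate, relaxed molecules of the two sides, in electronic energy at ωB97M-V/def2-TZVP//B3LYP-D3(BJ)/def2-SVP in the gas phase. From B3LYP-D3(BJ)/def2-SVP to ωB97M-V/def2-TZVP//B3LYP-D3(BJ)/def2-SVP the barrier, counted from the separated molecules, rises by 7.2 kcal/mol; both barriers are in electronic energy in the gas phase.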